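The case begins with `C=C=C(N)C(=C)C`, written with labels as `C=[C:9](C)[C:7](=[C:1]=[CH2:6])[NH2:3]`. As drawn it is an allene. The terminal methylene carbon C6 is doubly bonded to C1, the middle carbon of the cumulated unit, and C1 is doubly bonded to C7. C7 carries two substituents, the amino nitrogen N3 and the carbon C9. C9 belongs to an isopropenyl group: it bears a methyl group and a double bond to an unlabelled methylene carbon. The drawing holds neither a formal charge nor a ring.

Our convention, and no finding, settles which of several like atoms carries a label into the next step; apart from that an atom keeps its label through the whole chain. From the first structure to the last, by the labels: C6-C9 is there at the end and was not at the start; C7-C9 was there at the start and is not at the end; C9-C1 forms and breaks again on the way.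

What does each of the two steps do to the skeleton as drawn? What does each saddle point look like, and how high does it lie? What is available for each step is three still structures, namely reactant, saddle point and product, and the discussion keeps to these.

In step 1 C9-C1 forms and C7-C9 breaks. The molecule this gives is `C=C(C)C(=C)[C-]=[NH2+]`, with labels `C=[C:9](C)[C:1](=[CH2:6])[C-:7]=[NH2+:3]`. Read against the first structure, the isopropenyl carbon C9 is now attached to C1, and C7 keeps C1 and N3 as its only neighbours. C7-N3 rises to a double bond and C7-C1 drops to a single bond, while the double bond between C1 and C6 is drawn unchanged. The drawing places a formal negative charge on C7 and a formal positive charge on N3. C1 and C9 each hold a double bond to a methylene carbon and are joined by a single bond.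

Between these two drawings stands one saddle point. Three of the four atoms whose bonds change, C1, C7 and C9, form a ring there, and the carbon-nitrogen bond, which also changes, lies outside it. By bond order is meant the Wiberg bond order in the IAO basis, by charge the IAO charge, at B3LYP-D3(BJ)/def2-SVP on the data set's geometries. How is C9 shared between C7 and C1 in that ring? The optimised geometry has lengths of 1.78 Å for C9-C1 and 1.76 Å for C7-C9 at the saddle point of step 1. The two contacts of C9 carry a bond order of 0.54 for C9-C1 and a bond order of 0.57 for C7-C9. For the two bonds that only change their order the calculation finds a bond order of 1.26 for C7-N3 and a bond order of 1.48 for C7-C1.

What does this shift of C9 cost? A barrier counts from the molecule before its step, optimised on its own, and stands, like every energy here, at B3LYP-D3/TZVP in the gas phase; all are electronic energies, without zero-point or thermal corrections. From the RGD1 data set come the energies, at B3LYP-D3/TZVP; from us the bond orders and charges, at B3LYP-D3(BJ)/def2-SVP on its geometries; the set tied each saddle point to its reaction by a trained classifier and reports no path followed from any of them at a DFT level. The computed result is a barrier of 57.7 kcal/mol for step 1. It comes with a reaction energy of 16.1 kcal/mol for step 1.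

The second step takes up the charged structure. In step 2 C6-C9 forms and C9-C1 breaks. By its label, C9 is the atom that changes partner here too. The result is `C=C(C)CC#CN`, labelled `C=[C:9](C)[CH2:6][C:1]#[C:7][NH2:3]`. In this drawing C9 is bonded to C6, which has become a saturated methylene carbon standing between C9 and C1. C6-C1 drops to a single bond and N3-C7 drops to a single bond; C1 and C7 are drawn with a triple bond between them. The formal charges are gone, and N3 is drawn as a neutral amino nitrogen on the alkyne carbon C7. The isopropenyl group itself, with its methyl group and its methylene double bond on C9, is drawn as in the reactant of this step.

Three of the five atoms whose bonds change, C1, C6 and C9, form a ring at the saddle point, and the carbon-nitrogen bond lies outside it. The geometry there shows lengths of 1.88 Å for C6-C9 and 1.56 Å for C9-C1 at the saddle point of step 2. These two contacts carry a bond order of 0.50 for C6-C9 and a bond order of 0.77 for C9-C1. The remaining three bonds stand at a bond order of 1.49 for N3-C7, a bond order of 1.61 for C7-C1 and a bond order of 1.29 for C6-C1.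

The climb out of the charged structure comes out as a barrier of 47.6 kcal/mol for step 2. Alongside it stands a reaction energy of -10.8 kcal/mol for step 2. For the opposite direction there is a reverse barrier of 58.4 kcal/mol for step 2.

What does the profile look like once the two entries are set on one scale? No number here says that a molecule would take this road. Each step stands in the data set as an entry of its own, and we have laid them end to end: one entry's product is the next entry's reactant, and its energies in the two entries agree within 0.05 kcal/mol. That scale has the saddle point of step 1 lying 57.7 kcal/mol above the starting molecule. On the matter of singling out one step: the largest barrier is step 1's, 57.7 kcal/mol; the largest rise, 63.7 kcal/mol, runs from the starting molecule to step 2's saddle point: judged by electronic energy, no step of this chain is called the slowest. As to the two ends, the end of this chain lies 5.3 kcal/mol above the starting molecule. Counted between any point and a later saddle point, the largest rise from a point of this chain to a later saddle point is 63.7 kcal/mol, from the starting molecule to the saddle point of step 2. The second saddle point is placed on the common scale as follows: the product of step 1 lies 16.1 kcal/mol above the starting molecule; step 2's barrier is 47.6 kcal/mol; so its saddle point lies 63.7 kcal/mol above the starting molecule. On that scale the highest point of this chain is the saddle point of step 2, 63.7 kcal/mol above the starting molecule. For the charged species that stands between the two steps, the way on from the product of step 1, 47.6 kcal/mol to get over step 2's saddle point, is higher than the way back, 41.6 kcal/mol to get over step 1's.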